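The bonds at stake in `Clc1ccc(C[C:7][F:8])cc1.CC[SiH3:5]>>CC[SiH2:5][C@H:7](Cc1ccc(Cl)cc1)[F:8]` are C7-Si5 and C7-H5, which form, and Si5-H5, which breaks. As drawn, from left to right, this step is an insertion of a singlet carbene into the Si-H bond of a hydrosilane. Here, partner A is `[F:8][C:7]Cc1ccc(Cl)cc1`, which bears C7 and F8, and partner B is `CC[SiH3:5]`, which bears Si5 and H5. In partner A as drawn, C7 carries two substituents, F8 and a methylene group that leads to a benzene ring with chlorine para to that link. In the product C7 carries four, with Si5 and H5 added. Si5 carries an ethyl group and two hydrogens besides H5, and it keeps all three in the product.

Which partner gives electrons to the other as the two approach? The calculation places the HOMO of partner B at -8.3 eV at B3LYP-D3(BJ)/def2-SVP and the LUMO of partner A at -2.3 eV at B3LYP-D3(BJ)/def2-SVP. The gap from the HOMO of partner B to the LUMO of partner A at B3LYP-D3(BJ)/def2-SVP, 5.9 eV, is smaller than the gap from the HOMO of partner A to the LUMO of partner B at B3LYP-D3(BJ)/def2-SVP, 7.5 eV. For the charges and bonds below, by bond order is meant the Wiberg bond order in the IAO basis, by charge the IAO charge, at B3LYP-D3(BJ)/def2-SVP. As for the charge itself, partner B has given up 0.04 e of charge at the transition state.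

How long are the three bonds at the transition state? The optimised saddle point has lengths of 2.58 Å for C7-Si5 and 2.00 Å for C7-H5 and 1.52 Å for Si5-H5 at the transition state. Against these stand a C7-Si5 distance of 1.93 Å and a C7-H5 distance of 1.11 Å at the product end of the path, and an Si5-H5 distance of 1.50 Å at the reactant end of the path.

How far has each bond come, by bond order? The structure has C7-Si5 with a bond order of 0.22 at the transition state, C7-H5 with a bond order of 0.15 and Si5-H5 with a bond order of 0.79. F8-C7 is drawn single on both sides of the reaction. The calculation has F8-C7 with a bond order of 1.12. For the new bond to silicon, C7-Si5 has made 22% of its change in bond order. On the hydrogen's side, C7-H5 has made 14% of its change in bond order, and Si5-H5 has made 16% of its change in bond order. Si5-H5 and C7-H5 are about equally far along at the transition state. Where between reactant and product does the transition state lie? On average the three forming and breaking bonds stand at 17% of their change in bond order at the transition state, and the transition state is early.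

Which bonds carry the motion across the saddle point? The structure has a single imaginary frequency of 101i cm-1. Of the stretching of the three forming and breaking bonds in the imaginary mode, C7-Si5 makes up 62%, and of the stretching of the three forming and breaking bonds in the imaginary mode, C7-H5 makes up 38%. Of the stretching of the three forming and breaking bonds in the imaginary mode, Si5-H5 makes up 0%.

What remains is the height of the step and where it ends. For these energies, the setting, unless another is named: electronic energy, ωB97M-V/def2-TZVP//B3LYP-D3(BJ)/def2-SVP, the gas phase, with a barrier measured from the complex of the two partners. In the calculation, the climb comes out as a barrier of 1.3 kcal/mol at ωB97M-V/def2-TZVP//B3LYP-D3(BJ)/def2-SVP in the gas phase, in electronic energy, above the complex of the two partners. The step ends with a reaction energy of -77.4 kcal/mol at ωB97M-V/def2-TZVP//B3LYP-D3(BJ)/def2-SVP in the gas phase, in electronic energy, between the minima at the two ends of the path.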